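`C[CH:1]1OC(N)[C:3]1=O.[CH4:8]`

Reading the drawing: C1 carries a methyl group, one hydrogen and the ring oxygen, and C3 is a ketone carbon whose other ring neighbour bears an amino group: `C[CH:1]1OC(N)[C:3]1=O.[CH4:8]>>C[CH2:1]OC(N)[C:3](=O)[CH3:8]`. The class of this step gathers steps that start from two molecules, drawn from a public data set and recomputed at one level, in each of which, as here, a carbon-carbon bond forms, a carbon-hydrogen bond forms, a carbon-carbon bond breaks and a carbon-hydrogen bond breaks. The sorting looks at the changing bonds and at which of them share an atom, at nothing beyond in the molecules; the members hold up to 10 non-hydrogen atoms. One molecule, `C[CH:1]1OC(N)[C:3]1=O`, is a four-membered ring made of C1, the ring oxygen, the amino-bearing carbon and C3, with the ketone oxygen on C3 outside the ring. The amino-bearing carbon stands between the ring oxygen and C3 and carries one hydrogen. The partner, `[CH4:8]`, is methane: C8 is its carbon and H8 is one of its four hydrogens. C1-C3, a ring bond, breaks and the ring opens. C8-H8 breaks as well. H8 goes to C1, where C1-H8 forms, and C8 goes to C3, where C8-C3 forms. At the saddle point the reacting atoms C1, C3, H8 and C8 form a ring of four atoms. In the product, `C[CH2:1]OC(N)[C:3]([CH3:8])=O`, C1 is the methylene of an ethyl group on the oxygen, and C3 is a ketone carbon carrying C8 as a new methyl group. B3LYP-D3(BJ)/def2-SVP, gas phase, for energies, geometries and harmonic frequencies alike; in this class two molecules meet at the saddle point, and both barriers count from the separated molecules. To the electronic barrier is added the change in zero-point energy, the energy that a molecule's vibrations keep even at absolute zero. For this step the calculation gives 75.4 kcal/mol in electronic energy and 74.7 kcal/mol with zero-point energy: its correction is -0.7 kcal/mol. 85 of this class's steps give a median correction of -1.5 kcal/mol; their middle four fifths span -2.5 kcal/mol to -0.6 kcal/mol; the step told here lies inside that range. Taking 1.5 kcal/mol off the electronic barrier of each of these steps gave the one with zero-point energy to within 1.0 kcal/mol in at least four cases in five: the margin to keep. Here: 73.9 kcal/mol with the median correction, 74.7 kcal/mol by the calculation: 0.8 kcal/mol apart, inside the margin.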